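The reactant `C=[C:2]=[C:8](C)[N:4]=[C:1]=O` carries two cumulated units on one carbon. C8 bears a methyl group, the nitrogen N4 of an isocyanate group, and the central allene carbon C2, whose other neighbour is a terminal methylene group. C1 is the isocyanate carbon, bonded to N4 on one side and to an oxygen atom on the other. In the product `C=[C:2]1[C:1](=O)[N:4]=[C:8]1C` the atoms C2, C1, N4 and C8 make up a four-membered ring. The methylene group stays attached to C2 through an exocyclic double bond, and the oxygen stays on C1 as a carbonyl group. As drawn, C1-C2 forms, C8-C2 drops to a single bond, C8-N4 rises to a double bond and N4-C1 drops to a single bond. At the transition state the reacting atoms form a ring of four atoms.

From the structures alone a costly closure would be expected. The forecaster reasoned that both linear units would have to bend at their central atoms down to small ring angles, and it reasoned that this bending would be the main cost. The forecaster thought that an electrophilic carbonyl carbon and a nucleophilic allene centre should keep the barrier from being prohibitive. The forecaster argued that the product should lie above the reactant in energy, so the transition state was expected to be late. Since a single bond forms and the rest of the electronic reorganization was thought to go along with it, the path was expected to run in one continuous stage.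

For the conventions of what comes next, the level is B3LYP-D3(BJ)/def2-SVP in the gas phase and the energies are given in electronic energy, unless something else is named; a barrier is counted from the minimum at the reactant end of the path. For the bonding along the path, the charges are IAO charges and the bond orders are of Wiberg's kind, in the IAO basis.

The quantity to ask for at the top of the path is the height, and the optimised saddle point shows a barrier in electronic energy above the minimum at the reactant end of the path at B3LYP-D3(BJ)/def2-SVP in the gas phase that comes to 35.7 kcal/mol. Single-point energies on the same geometries give a barrier in electronic energy above the minimum at the reactant end of the path at ωB97M-V/def2-TZVP//B3LYP-D3(BJ)/def2-SVP in the gas phase that comes to 33.5 kcal/mol. On the height, the blind forecast of 32.0 kcal/mol for the barrier in electronic energy above the minimum at the reactant end of the path at B3LYP-D3(BJ)/def2-SVP in the gas phase was 3.7 kcal/mol too low.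

Where along the bond changes does this summit stand? The transition state comes at 36% of the stretch of the path in which the bonds change. The blind forecast that the transition state would be late does not hold: judged by how far the bond changes have come, the transition state is early.

Beyond the summit the thing to watch is the distance between the isocyanate carbon and the allene centre: at 52% of the stretch of the path in which the bonds change the electronic energy at B3LYP-D3(BJ)/def2-SVP in the gas phase is 32.3 kcal/mol above the minimum at the reactant end of the path, with C1-C2 at 1.92 Å (bond order 0.58). The remaining question is how the closing ring looks close to the product end of the stretch, where at 95% of that stretch the energy is 14.7 kcal/mol, with C1-C2 at 1.62 Å (bond order 0.88). As to the course of the whole path, the blind forecast that the path would run in one stage holds: the path runs in one stage.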